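`Clc1ccccc1[C:6]#[N+:1][O-:3].C[C:4](C)=[CH2:7]>>C[C:4]1(C)[O:3][N:1]=[C:6](c2ccccc2Cl)[CH2:7]1`

`[CH:6]#[N+:1][O-:3].C[C:4](C)=[CH2:7]>>C[C:4]1(C)[O:3][N:1]=[CH:6][CH2:7]1`

One class holds both reactions shown: taken from left to right as drawn, either one is a 1,3-dipolar cycloaddition of a nitrile oxide to an alkene.

The single change between the two reactions stands on C6: the 2-chlorophenyl member carries a 2-chlorophenyl group there and the hydrogen member a hydrogen atom, on the left-hand and on the right-hand side alike. C6 is itself one of the atoms whose bonds change. In the 2-chlorophenyl member, the chlorine atom lies three bonds from C6, on the ring carbon adjacent to the one bound to C6. The left-hand side of each reaction holds two molecules. One is the nitrile oxide, in which C6 is triply bonded to N1 and N1 is singly bonded to O3, with a positive formal charge on N1 and a negative one on O3. The other is the alkene, with a double bond between the methylene carbon C7 and C4, which bears two methyl groups. The right-hand side holds one molecule, a five-membered ring of O3, N1, C6, C7 and C4. Two bonds are new there: C6-C7 and O3-C4. C6-N1 drops to a double bond, and C7-C4 drops to a single bond. The formal charges on N1 and O3 are gone.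

Both reaction energies are defined alike: the difference between the separate, relaxed molecules of the two sides, with the left-hand side subtracted; the same structures, those optimised at B3LYP-D3(BJ)/def2-SVP, are used at both levels; reaction energies are ranked with their signs, the more negative being the lower, and not ranked at 1.0 kcal/mol or less apart; only the level changes; the reaction energies stay electronic and in the gas phase. At B3LYP-D3(BJ)/def2-SVP the 2-chlorophenyl member shows a reaction energy of -44.5 kcal/mol, the hydrogen member one of -45.0 kcal/mol; with a difference of 0.5 kcal/mol no lower member is named. The 2-chlorophenyl member's reaction energy at B3LYP-D3(BJ)/def2-TZVP amounts to -38.9 kcal/mol, the hydrogen member's to -41.3 kcal/mol; the two differ by 2.4 kcal/mol, with the hydrogen member the lower. The hydrogen member's reaction energy less the 2-chlorophenyl member's equals the energy of an exchange on paper, in which the hydrogen member's reaction runs forwards and the 2-chlorophenyl member's backwards. On going from B3LYP-D3(BJ)/def2-SVP to B3LYP-D3(BJ)/def2-TZVP the reaction energy of the 2-chlorophenyl member shifts by +5.6 kcal/mol, the one of the hydrogen member by +3.7 kcal/mol; that takes the difference from -0.5 kcal/mol to -2.4 kcal/mol: a change of 1.9 kcal/mol. For 865 counted pairs from 961 reactions of the class, 0.5 kcal/mol is the median size of a difference's change, 4.4 kcal/mol that of a reaction energy's shift; in eight pairs out of ten the change is 0.9 kcal/mol or less; 624 pairs can be ranked at B3LYP-D3(BJ)/def2-SVP, and at B3LYP-D3(BJ)/def2-TZVP the ranking is unchanged in 541, reversed in none and lost, as too close, in 83; the pairs counted for the class include this pair. Looking ahead to the next pair of this class, no correction is applied: the difference at B3LYP-D3(BJ)/def2-SVP is taken over at B3LYP-D3(BJ)/def2-TZVP, and eight times out of ten that misses by 0.9 kcal/mol or less; the lower member stays the lower in 541 of 624 pairs that can be ranked; a difference changes by 0.5 kcal/mol in the median, a reaction energy on its own shifts by 4.4 kcal/mol: at least twice as much; the accuracy of either level is not what these counts test. The rule, applied to this pair, misses by 1.9 kcal/mol, outside the 0.9 kcal/mol allowed; at B3LYP-D3(BJ)/def2-SVP no lower member can be named, while at B3LYP-D3(BJ)/def2-TZVP the hydrogen member lies lower.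

How often such an estimate holds was counted on some computed cases of the class; for further cases it may hold less often.

The reaction energies are better taken from ωB97M-V/def2-TZVP, which on the same geometries gives -50.7 kcal/mol for the 2-chlorophenyl member and -51.3 kcal/mol for the hydrogen member. By those values the two reaction energies are too close to rank.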